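The ketene `C[CH:7]=[C:8]=O` carries a methyl group and a hydrogen on C7. C7 is double-bonded to C8, and C8 also holds a terminal oxygen. In the aldehyde `[O:9]=[CH:1]CC1OCCO1`, the carbonyl carbon C1 bears a hydrogen and a methylene group, and O9 is its carbonyl oxygen. That methylene group leads to an acetal carbon in a five-membered ring with two oxygens.

Which bonds change? Two bonds form: C7-C1 and C8-O9. C7-C8 drops to a single bond, and C1-O9 drops to a single bond. The product is the four-membered lactone `C[C@@H]1C(=O)O[C@H]1CC1OCCO1`.

How high is the barrier to this step, and what does that phrase mean when one saddle point can be quoted in several kinds of energy? A convention has to come in here: unless something else is named, an energy here is an electronic energy at ωB97M-V/def2-TZVP on geometries from B3LYP-D3(BJ)/def2-SVP in the gas phase, and a barrier is counted from the separated molecules. For this saddle point, the calculation gives a 21.8 kcal/mol barrier in electronic energy above the separated molecules at ωB97M-V/def2-TZVP//B3LYP-D3(BJ)/def2-SVP in the gas phase.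

What does zero-point energy do to that figure? Counted with it, the step has a 23.5 kcal/mol barrier in electronic energy with zero-point energy above the separated molecules at ωB97M-V/def2-TZVP//B3LYP-D3(BJ)/def2-SVP in the gas phase. Going from electronic energy to electronic energy with zero-point energy at B3LYP-D3(BJ)/def2-SVP in the gas phase raises the barrier, counted from the separated molecules, by 1.7 kcal/mol.

Where does enthalpy place the same saddle point? The computed step shows a 22.8 kcal/mol barrier in enthalpy above the separated molecules at ωB97M-V/def2-TZVP//B3LYP-D3(BJ)/def2-SVP in the gas phase. Going from electronic energy to enthalpy at B3LYP-D3(BJ)/def2-SVP in the gas phase moves the barrier, counted from the separated molecules, by 1.0 kcal/mol, which counts as about the same.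

What about free energy? The free energy of activation is the difference in Gibbs free energy between the saddle point and the separated molecules in their standard state, the quantity that rate theory places in the exponent of a rate constant. With all modes treated as harmonic, the step has a 36.0 kcal/mol barrier in free energy (harmonic, 1 atm) above the separated molecules at ωB97M-V/def2-TZVP//B3LYP-D3(BJ)/def2-SVP in the gas phase. Going from electronic energy to free energy (harmonic, 1 atm) at B3LYP-D3(BJ)/def2-SVP in the gas phase raises the barrier, counted from the separated molecules, by 14.2 kcal/mol.

How much turns on the treatment of the low modes? Handled after Grimme, they give a 36.7 kcal/mol barrier in free energy (low modes after Grimme, 1 atm) above the separated molecules at ωB97M-V/def2-TZVP//B3LYP-D3(BJ)/def2-SVP in the gas phase. Going from electronic energy to free energy (low modes after Grimme, 1 atm) at B3LYP-D3(BJ)/def2-SVP in the gas phase raises the barrier, counted from the separated molecules, by 14.9 kcal/mol.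

The standard state is the remaining question. Harmonic modes at the molar standard state give a 34.1 kcal/mol barrier in free energy (harmonic, 1 M) above the separated molecules at ωB97M-V/def2-TZVP//B3LYP-D3(BJ)/def2-SVP in the gas phase. With the low modes after Grimme at that standard state, the calculation arrives at a 34.8 kcal/mol barrier in free energy (low modes after Grimme, 1 M) above the separated molecules at ωB97M-V/def2-TZVP//B3LYP-D3(BJ)/def2-SVP in the gas phase.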